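In `C[C:4](=O)[O:6]/[C:5](C)=[CH:1]\[C:3](c1ccncc1)=[O:2]`, an acetyl group stands on O6: its carbon C4 carries a methyl group and a carbonyl oxygen, and O6 links C4 to C5. C5 carries a further methyl group and is doubly bonded to C1, which bears one hydrogen. C1 is joined to C3, a ketone carbon with O2 as its carbonyl oxygen and a pyridine ring as its other substituent. The pyridine ring is six-membered, and its nitrogen stands opposite the ring carbon that carries the ketone. The molecule is therefore an acetate ester at one end of the chain and an aryl ketone at the other.

In the reaction the acetyl group moves from O6 to O2: the new bond O2-C4 forms and O6-C4 breaks, in the same step. C4 keeps its methyl group and its carbonyl oxygen. The chain between the two oxygens changes its bonds in the same step as well: C3-C1 rises to a double bond, C5-O6 rises to a double bond, O2-C3 drops to a single bond, and C1-C5 drops to a single bond.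

The product is `C[C:4](=O)[O:2]/[C:3](c1ccncc1)=[CH:1]\[C:5](C)=[O:6]`. The pyridine ring stays on C3, which now also carries O2 as the ester oxygen of the acetate. C1 keeps its hydrogen and is now the alkene carbon next to the new ketone. The methyl group stays on C5, now a ketone carbon with O6 as its carbonyl oxygen, so the product is a methyl ketone at one end of the chain and an acetate ester at the other, with the pyridine ring on the ester end.

As drawn, this reaction is a 1,5-shift of an acyl group between the two oxygens of an enol ester of a 1,3-dicarbonyl compound; a card of that class is counted over 35 such reactions that we have computed ourselves, each with a path that joins its two ends; all of them start from an enol formate, acetate or other ester formed at the acetyl group of a 1,3-diketone, or an enol acetate formed at the formyl group of a 3-oxoaldehyde, and have 14 to 23 non-hydrogen atoms in all; the card was counted without this reaction, of which the same holds. Energies are electronic energies at ωB97M-V/def2-TZVP//B3LYP-D3(BJ)/def2-SVP in the gas phase; a barrier counts from the minimum at the reactant end of the path. From 12.4 kcal/mol to 16.6 kcal/mol run the middle eight tenths of the card's barriers; their median, 14.5 kcal/mol, is what the card estimates for this reaction. The card's test on itself: each member is left out in turn and given the median of the others; the mean absolute error is 1.1 kcal/mol, and 77% of the estimates lie within two kcal/mol. Calculated, this reaction's barrier is 13.8 kcal/mol. This barrier lies inside the span in which eight of ten of the card's barriers lie. The estimate missed by 0.7 kcal/mol, too high; that is about as large as the card's mean error of 1.1 kcal/mol. At the saddle point, for O2-C4 eight of ten of the card's reactions have 1.67 Å to 1.78 Å; their median, the estimate, is 1.75 Å, and the calculation gives 1.75 Å, 0.00 Å from it; for O6-C4 eight of ten of the card's reactions have 1.68 Å to 1.80 Å; their median, the estimate, is 1.76 Å, and the calculation gives 1.75 Å, 0.01 Å from it. Judged by how far the bond changes have come, the transition state is central.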